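`Cl[C:2]([CH:6]=[CH2:3])=[CH2:5].O=C[C:4](F)=[CH2:9]`

Let us start with the bonds: two have to form, and they join C3 and C5 of the diene `Cl[C:2]([CH:6]=[CH2:3])=[CH2:5]` to C4 and C9 of the dienophile `O=C[C:4](F)=[CH2:9]`. We mark the substituents on the board. C2 carries the chlorine, and C4 carries the fluorine and the formyl group.

There are two ways to pair these ends. The para pairing is `Cl[C:2]([CH:6]=[CH2:3])=[CH2:5].O=C[C:4](F)=[CH2:9]>>O=C[C@:4]1(F)[CH2:3][CH:6]=[C:2](Cl)[CH2:5][CH2:9]1`: C3-C4 and C5-C9 form, and the ring of `O=C[C@]1(F)CC=C(Cl)CC1` closes with six atoms. The meta pairing is `Cl[C:2]([CH:6]=[CH2:3])=[CH2:5].O=C[C:4](F)=[CH2:9]>>O=C[C@@:4]1(F)[CH2:5][C:2](Cl)=[CH:6][CH2:3][CH2:9]1`: C3-C9 and C5-C4 form, and we arrive at `O=C[C@:4]1(F)[CH2:9][CH2:3][CH:6]=[C:2](Cl)[CH2:5]1`, again a ring of six atoms. On either pairing, C3-C6, C2-C5 and C4-C9 drop to a single bond, and C6-C2 rises to a double bond.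

Each pairing splits again by name, with the same bonds on both branches. In the endo branch the formyl group on the dienophile points towards the diene's two inner carbons; in the exo branch it points away from them. That gives us four paths to write across the board: endo para, exo para, endo meta and exo meta.

Three questions stay open. How high is each barrier? Does the choice of pairing matter, and does the choice of branch? And at each transition state, which new bond has come further?

We walk each path up to its transition state, where the reacting atoms form a ring of six atoms. To track the new bonds we need one convention: bond orders are Wiberg bond orders in the IAO basis, at B3LYP-D3(BJ)/def2-SVP. Start with endo para. C3-C4 has covered 18% of the way to its product bond order at the transition state of the endo para path, and C5-C9 has covered 47% of the way to its product bond order. For the pair, the two forming bonds have made 33% of their change in bond order on average.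

Exo para makes the same two bonds. C3-C4 has covered 18% of the way to its product bond order at the transition state of the exo para path, and C5-C9 has covered 47% of the way to its product bond order. For the pair, the two forming bonds have made 33% of their change in bond order on average.

Now we move across to the meta pairing and its own two bonds, taking the endo branch. C3-C9 has covered 46% of the way to its product bond order at the transition state of the endo meta path, and C5-C4 has covered 22% of the way to its product bond order. For the pair, the two forming bonds have made 34% of their change in bond order on average.

The exo branch comes next. C3-C9 has covered 45% of the way to its product bond order at the transition state of the exo meta path, and C5-C4 has covered 22% of the way to its product bond order. For the pair, the two forming bonds have made 34% of their change in bond order on average.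

Now the energies, and a convention for them too: unless the sentence names something else, read every energy as electronic energy at ωB97M-V/def2-TZVP on geometries from B3LYP-D3(BJ)/def2-SVP in the gas phase and every barrier as measured from the separated molecules. Side by side, the calculation places the four paths in rising order of the barrier in electronic energy above the separated molecules at ωB97M-V/def2-TZVP//B3LYP-D3(BJ)/def2-SVP in the gas phase: the endo para path, 17.4 kcal/mol, and the exo para path, 17.6 kcal/mol, and the endo meta path, 18.0 kcal/mol, and the exo meta path, 18.3 kcal/mol, about the same. Across the series we find a range of 0.9 kcal/mol between the lowest and the highest value of the barrier in electronic energy above the separated molecules at ωB97M-V/def2-TZVP//B3LYP-D3(BJ)/def2-SVP in the gas phase in the series.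

What about the two para branches? The barrier in electronic energy above the separated molecules at ωB97M-V/def2-TZVP//B3LYP-D3(BJ)/def2-SVP in the gas phase of the endo para path and that of the exo para path lie 0.2 kcal/mol apart, which counts as about the same. For the verdict between these two, the endo para path and the exo para path lie too close to name a winner. We set the meta branches beside endo para as well. The barrier in electronic energy above the separated molecules at ωB97M-V/def2-TZVP//B3LYP-D3(BJ)/def2-SVP in the gas phase of the endo para path and that of the endo meta path lie 0.6 kcal/mol apart, which counts as about the same, and the barrier in electronic energy above the separated molecules at ωB97M-V/def2-TZVP//B3LYP-D3(BJ)/def2-SVP in the gas phase of the endo para path and that of the exo meta path lie 0.9 kcal/mol apart, which counts as about the same.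

And the product side of each path? The four reaction energies stand in rising order of the reaction energy in electronic energy between the separate, relaxed molecules of the two sides at ωB97M-V/def2-TZVP//B3LYP-D3(BJ)/def2-SVP in the gas phase: the endo para path, -50.5 kcal/mol, and the exo para path, -50.5 kcal/mol, and the exo meta path, -50.4 kcal/mol, and the endo meta path, -50.3 kcal/mol, about the same.

Where do the transition states differ? We take position along the path to begin with, and the transition state is early in all four paths. Next we ask how evenly the two new bonds are made, and the four paths line up in rising order of the synchronicity at the transition state: the endo para path, 0.55, and the exo para path, 0.56, about the same; the endo meta path, 0.64, and the exo meta path, 0.65, about the same.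

Which new bond has come further on each path? On the para pairing, at the transition state of the endo para path, C5-C9 is further along than C3-C4, and C5-C9 is further along than C3-C4 at the transition state of the exo para path. On the meta pairing, C3-C9 is further along than C5-C4 at the transition state of the endo meta path, and at the transition state of the exo meta path, C3-C9 is further along than C5-C4.

Four final barriers go on the board beside the others. Endo para has a barrier of 9.3 kcal/mol in electronic energy above the separated molecules at B3LYP-D3(BJ)/def2-SVP in the gas phase on the endo para path. Exo para has a barrier of 9.9 kcal/mol in electronic energy above the separated molecules at B3LYP-D3(BJ)/def2-SVP in the gas phase on the exo para path. Endo meta has a barrier of 10.5 kcal/mol in electronic energy above the separated molecules at B3LYP-D3(BJ)/def2-SVP in the gas phase on the endo meta path. Exo meta has a barrier of 11.3 kcal/mol in electronic energy above the separated molecules at B3LYP-D3(BJ)/def2-SVP in the gas phase on the exo meta path.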